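Two bonds have to form in `C/[CH:9]=[CH:3]/[CH:8]=[O:6].CS[C:2](C)=[CH2:7]>>CS[C@:2]1(C)[O:6][CH:8]=[CH:3][C@H:9](C)[CH2:7]1`: C9-C7 and O6-C2. C9-C3, C8-O6 and C7-C2 each drop to a single bond, and C3-C8 rises to a double bond. Walk round the product from O6: it is bonded to C8, C8 to C3, C3 to C9, C9 to C7, C7 to C2, and C2 closes back onto O6, a six-membered ring. C9 carries a methyl group. C2 carries a methyl group and the methylthio group, and it is bonded to the ring oxygen O6.

The step drawn here, read from left to right, is a hetero-Diels-Alder reaction of a heterodiene with an alkene.

Anyone planning this step has three plain questions. How high is the barrier? How much energy does the whole step release? And how much do those two answers depend on the level of theory chosen?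

The saddle point and the minima on both sides were optimised at B3LYP-D3(BJ)/def2-SVP. At the saddle point the reacting atoms form a ring of six atoms, and the arrangement is exo, with methyl as the reference group. Every other level here is a single point on those optimised structures.

The setting, unless another is named: electronic energy, B3LYP-D3(BJ)/def2-SVP, the gas phase, with a barrier measured from the separated molecules. Starting from the geometry's own level, the calculation gives a barrier that comes to 9.4 kcal/mol in electronic energy above the separated molecules at B3LYP-D3(BJ)/def2-SVP in the gas phase. For the whole step it has a -29.5 kcal/mol reaction energy in electronic energy between the separate, relaxed molecules of the two sides at B3LYP-D3(BJ)/def2-SVP in the gas phase.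

The next level shares the first part of its name with the geometry's own: B3LYP/6-31G(d). What does it say about the climb? Here the step has a barrier that comes to 20.4 kcal/mol in electronic energy above the separated molecules at B3LYP/6-31G(d)//B3LYP-D3(BJ)/def2-SVP in the gas phase. The whole step comes out with a -18.6 kcal/mol reaction energy in electronic energy between the separate, relaxed molecules of the two sides at B3LYP/6-31G(d)//B3LYP-D3(BJ)/def2-SVP in the gas phase. In electronic energy in the gas phase, the change from B3LYP-D3(BJ)/def2-SVP to B3LYP/6-31G(d)//B3LYP-D3(BJ)/def2-SVP raises the barrier, counted from the separated molecules, by 11.0 kcal/mol.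

Next comes PBE0-D3(BJ)/def2-SVP, with the basis set of the geometry's own level and another functional. Its answer for the climb is a barrier that comes to 7.1 kcal/mol in electronic energy above the separated molecules at PBE0-D3(BJ)/def2-SVP//B3LYP-D3(BJ)/def2-SVP in the gas phase. For the whole step it has a -37.9 kcal/mol reaction energy in electronic energy between the separate, relaxed molecules of the two sides at PBE0-D3(BJ)/def2-SVP//B3LYP-D3(BJ)/def2-SVP in the gas phase. In electronic energy in the gas phase, the change from B3LYP-D3(BJ)/def2-SVP to PBE0-D3(BJ)/def2-SVP//B3LYP-D3(BJ)/def2-SVP lowers the barrier, counted from the separated molecules, by 2.3 kcal/mol.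

The last level brings both another functional and another basis set. It puts the step at a barrier that comes to 17.8 kcal/mol in electronic energy above the separated molecules at ωB97X-D/def2-TZVP//B3LYP-D3(BJ)/def2-SVP in the gas phase. From one side to the other it has a -25.8 kcal/mol reaction energy in electronic energy between the separate, relaxed molecules of the two sides at ωB97X-D/def2-TZVP//B3LYP-D3(BJ)/def2-SVP in the gas phase. In electronic energy in the gas phase, the change from B3LYP-D3(BJ)/def2-SVP to ωB97X-D/def2-TZVP//B3LYP-D3(BJ)/def2-SVP raises the barrier, counted from the separated molecules, by 8.4 kcal/mol.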